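The ring of atoms in which the bonds change has six members at the saddle point of the step `F/[CH:4]=[CH:5]/[CH:1]=[CH2:8].Fc1c(F)c(F)c(C[CH:7]=[O:2])c(F)c1F>>Fc1c(F)c(F)c(C[C@@H:7]2[CH2:8][CH:1]=[CH:5][C@@H:4](F)[O:2]2)c(F)c1F`, and the shape of that saddle point is exo. The step drawn here, read from left to right, is a hetero-Diels-Alder reaction of a diene with a heterodienophile.

Four of the ring atoms come from `F/[CH:4]=[CH:5]/[CH:1]=[CH2:8]`, a chain that runs C4, C5, C1, C8, with fluorine on C4 and a methylene end at C8. The other two come from `Fc1c(F)c(F)c(C[CH:7]=[O:2])c(F)c1F`, where C7 and O2 make up the carbonyl group and a methylene group links C7 to a pentafluorophenyl ring. The drawn structures show what has to happen. Two bonds form, C8-C7 and C4-O2, and these join the ends of the chain to the carbonyl group. C7-O2 drops to a single bond, and C8-C1 and C5-C4 each drop to a single bond, while C1-C5 rises to a double bond. In the product, O2 and C7 share a new ring with the four chain atoms, fluorine stays on C4, and the pentafluorophenylmethyl group stays on C7.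

The saddle point and the minima on both sides were optimised at B3LYP-D3(BJ)/def2-SVP, and every other level named below is a single point on those geometries. How high is the barrier at each level, what reaction energy does each level give, and how far does each level stand from the geometry's own? Unless something else is named, an energy here is an electronic energy at B3LYP-D3(BJ)/def2-SVP in the gas phase and a barrier is counted from the separated molecules. The step faces a 16.0 kcal/mol barrier in electronic energy above the separated molecules at B3LYP-D3(BJ)/def2-SVP in the gas phase. The first of the single points gives a 19.3 kcal/mol barrier in electronic energy above the separated molecules at ωB97X-D/def2-SVP//B3LYP-D3(BJ)/def2-SVP in the gas phase. With a change of basis set, the calculation on those geometries arrives at a 22.3 kcal/mol barrier in electronic energy above the separated molecules at ωB97X-D/6-311+G(d,p)//B3LYP-D3(BJ)/def2-SVP in the gas phase. The last single point, with a new functional and a new basis set, gives a 22.0 kcal/mol barrier in electronic energy above the separated molecules at ωB97M-V/def2-TZVP//B3LYP-D3(BJ)/def2-SVP in the gas phase.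

Now the two ends of the step. The geometry's own level places the product side at a reaction energy of -36.1 kcal/mol in electronic energy between the separate, relaxed molecules of the two sides at B3LYP-D3(BJ)/def2-SVP in the gas phase. The first single point yields a reaction energy of -41.9 kcal/mol in electronic energy between the separate, relaxed molecules of the two sides at ωB97X-D/def2-SVP//B3LYP-D3(BJ)/def2-SVP in the gas phase. The second comes to a reaction energy of -36.7 kcal/mol in electronic energy between the separate, relaxed molecules of the two sides at ωB97X-D/6-311+G(d,p)//B3LYP-D3(BJ)/def2-SVP in the gas phase. The third yields a reaction energy of -37.6 kcal/mol in electronic energy between the separate, relaxed molecules of the two sides at ωB97M-V/def2-TZVP//B3LYP-D3(BJ)/def2-SVP in the gas phase.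

There remains the distance of each single point from the geometry's own level, taken in the same sequence. For the small basis set, from B3LYP-D3(BJ)/def2-SVP to ωB97X-D/def2-SVP//B3LYP-D3(BJ)/def2-SVP the barrier, counted from the separated molecules, rises by 3.3 kcal/mol; both barriers are in electronic energy in the gas phase. With the change of basis set, from B3LYP-D3(BJ)/def2-SVP to ωB97X-D/6-311+G(d,p)//B3LYP-D3(BJ)/def2-SVP the barrier, counted from the separated molecules, rises by 6.3 kcal/mol; both barriers are in electronic energy in the gas phase. For the new functional, from B3LYP-D3(BJ)/def2-SVP to ωB97M-V/def2-TZVP//B3LYP-D3(BJ)/def2-SVP the barrier, counted from the separated molecules, rises by 6.0 kcal/mol; both barriers are in electronic energy in the gas phase.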